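Look at what the forecaster had in front of it: the structures, the bonds that change, the level, the medium and the questions being asked. It saw no number of the calculation, neither a length nor an energy. You get the same view now: `c1ccccc1-c1nn(c(=O)c([c:8]1[CH:9]=[CH2:3])NCC)C.[CH2:5][N:2](C)C>>C[N:2](C)[CH2:5][CH2:3][CH:9][c:8]1c(NCC)c(=O)n(nc1-c1ccccc1)C`. The drawing shows an attack of a carbon radical on the unsubstituted end of a vinyl arene.

Read the drawing with me. In the substrate, the vinyl group is attached to ring carbon C8, with C9 next to the ring and C3 as the terminal methylene carbon. The dimethylaminomethyl radical has its unpaired electron on C5, which is bonded to N2. In the product, C3-C5 is a new bond, C3-C9 has dropped to a single bond, and C9 bears the unpaired electron.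

What would you reason from there? The forecaster judged the radical strongly nucleophilic, because the lone pair on N2 should raise the energy of the singly occupied orbital at C5. It reasoned that the electron-poor ring should lower the acceptor orbital of the alkene, and that this polar match should help. The forecaster expected a clearly exothermic step, since a carbon-carbon sigma bond would replace a pi bond and a stabilised radical would form. The forecaster concluded that the transition state should be early, with a long forming C3-C5 bond.

And the barrier? The forecaster pictured the two partners bound to each other by dispersion and by contact between the radical and the large ring system. It reasoned that part of this stabilisation would be lost at the transition state, and that this loss would raise the apparent barrier.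

Now turn to the calculation, and begin with the bond that forms. At the saddle point you find C3-C5 of length 2.40 Å in the transition structure. The forecast of 2.33 Å for C3-C5 ended up 0.07 Å too short. The product carries a C3-C5 length of 1.53 Å in the path's last minimum.

What about the neighbouring bonds? The vinyl bond shows a C3-C9 distance of 1.33 Å at the path's start, a C3-C9 distance of 1.36 Å in the transition state and a C3-C9 distance of 1.49 Å at the product end of the path. The link between the vinyl group and the ring shows C9-C8 at 1.48 Å at the reactant end, a C9-C8 distance of 1.45 Å in the transition state and a C9-C8 distance of 1.38 Å in the path's last minimum. Inside the radical partner, you see an N2-C5 distance of 1.37 Å at the start of the path, an N2-C5 distance of 1.35 Å in the transition structure and an N2-C5 distance of 1.45 Å at the product end of the path.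

What about the energies? The neural network potential OrbMol v2 supplied both geometries and energies. Barriers count from the two partners' complex, as gas-phase electronic energy. For the step as drawn, the calculation arrives at a reaction energy that comes to -24.0 kcal/mol from start to end of the path. For the climb to the saddle point, you are left with a barrier that comes to 5.8 kcal/mol. The blind guess of 7.0 kcal/mol for the barrier was 1.2 kcal/mol too high. Just one starting conformer and arrangement of the partners was followed. The potential stands in for ωB97M-V in def2-TZVPD.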